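For the step `[CH:9]#[N+:7][S-:2].O=C(C1CC1)[CH:8]=[CH2:1]>>O=C(C1CC1)[C@@H:8]1[CH:9]=[N:7][S:2][CH2:1]1`, how high is the barrier, how long are the two forming bonds at the transition state, and how far along the path does that transition state lie?

The forecaster had the structures, the bonds that change, the level and the medium before it, and every number of the calculation stayed hidden from it. Two bonds form, C9-C8 and S2-C1. The step drawn here, read from left to right, is a 1,3-dipolar cycloaddition of a nitrile sulfide to an alkene. Partner A is `[CH:9]#[N+:7][S-:2]`, which bears S2, N7 and C9, and partner B is `[CH2:1]=[CH:8]C(=O)C1CC1`, which bears C1 and C8. C9 carries one hydrogen and is triply bonded to N7, and N7 is bonded to S2; N7 bears the positive formal charge and S2 the negative one. C1 is the terminal methylene of the double bond C8-C1, and C8 bears the carbonyl group, which also holds a cyclopropyl ring. In the product, C9-N7 is drawn as a double bond, C8-C1 as a single bond, and the new bonds close a ring. The product ring has five members.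

The forecaster reasoned that partner A is a reactive dipole and that the alkene of partner B is activated, so the barrier should be low. The forecaster expected S2 to reach for the terminal carbon C1. It also expected S2-C1 to stand longer than C9-C8 because of the size of the sulfur atom. The forecaster reasoned that the exothermic ring closure and the soft, polarizable reactants should put the transition state early.

For the numbers that now come, the level is ωB97M-V/def2-TZVP//B3LYP-D3(BJ)/def2-SVP in the gas phase and the energies are given in electronic energy, unless something else is named; a barrier is counted from the separated molecules. The path has a single stage, and at its top stands a saddle point with a single imaginary frequency of 333i cm-1. The saddle point is s-cis: the carbonyl group on C8 has its oxygen on the same side of its bond to C8 as the double bond C8-C1. Between the two sides of the drawn equation, the calculation has a reaction energy in electronic energy between the separate, relaxed molecules of the two sides at ωB97M-V/def2-TZVP//B3LYP-D3(BJ)/def2-SVP in the gas phase that comes to -52.4 kcal/mol.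

The height of the climb is the next question. The barrier in electronic energy above the separated molecules in the gas phase, always with the saddle point and the minima on both sides as optimised at B3LYP-D3(BJ)/def2-SVP, comes to 4.4 kcal/mol at M06-2X/6-311+G(d,p), 4.6 kcal/mol at ωB97X-D/def2-SVP and 4.6 kcal/mol at ωB97M-V/def2-TZVP. The blind forecast of 9.0 kcal/mol for the barrier in electronic energy above the separated molecules at ωB97M-V/def2-TZVP//B3LYP-D3(BJ)/def2-SVP in the gas phase came out 4.4 kcal/mol too high.

The finished ring gives the yardstick for the lengths, with C9-C8 at 1.53 Å at the product end of the path and S2-C1 at 1.85 Å. The optimised saddle point has C9-C8 at 2.34 Å at the transition state. The forecast of 2.25 Å for C9-C8 came out 0.09 Å too short, which counts as a hit. For the sulfur contact, the same structure has S2-C1 at 2.64 Å. The forecast of 2.50 Å for S2-C1 came out 0.14 Å too short, which counts as a hit.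

Each partner must deform on the way to the saddle point, and the electronic distortion energy of partner B at B3LYP-D3(BJ)/def2-SVP in the gas phase, 3.4 kcal/mol, is smaller than that of partner A, 12.5 kcal/mol. Against this stands an electronic interaction energy of -15.1 kcal/mol between the two distorted partners at the transition state at B3LYP-D3(BJ)/def2-SVP in the gas phase.

Bond orders answer the last question: by bond order is meant the Wiberg bond order in the IAO basis, by charge the IAO charge, at B3LYP-D3(BJ)/def2-SVP. The saddle point has C9-C8 with a bond order of 0.23 at the transition state and S2-C1 with a bond order of 0.31. The multiple bonds of the partners appear as C9-N7 with a bond order of 2.26 and C8-C1 with a bond order of 1.60. C9-C8 has made 23% of its change in bond order, and S2-C1 has made 30% of its change in bond order. On average the two forming bonds stand at 27% of their change in bond order, with a synchronicity of 0.88 at the transition state. The blind forecast that the transition state would be early holds: this is an early transition state.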